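Which groups sit on or next to the reacting atoms in `c1ccc(-[c:8]2nc[cH:5][n:1][n:4]2)cc1.c1csc([C:6]#[CH:2])c1>>c1ccc(-[c:8]2nc[cH:5][cH:2][c:6]2-c2cccs2)cc1.[N:1]#[N:4]`? In the six-membered ring of `c1ccc(-[c:8]2nc[cH:5][n:1][n:4]2)cc1`, which holds three nitrogen atoms, C8 bears a phenyl group and has N4 and an unlabelled ring nitrogen as neighbours. C5 bears a hydrogen and has N1 as one neighbour and a ring carbon with its own hydrogen as the other. N1 and N4 are bonded to each other. In `[CH:2]#[C:6]c1cccs1`, C6 bears a thiophene ring, attached through the carbon next to sulfur, and C2, at the other end of the triple bond, bears a hydrogen.

As drawn, from left to right, this step is a Diels-Alder reaction of a triazine or pyridazine with an alkyne in which dinitrogen leaves in the same kinetic step. From the saddle point the path followed at this level leads down to the aromatic ring and dinitrogen and passes the bicyclic adduct's geometry without stopping at a minimum.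

Which bonds join the two molecules? Two bonds form. C8-C6 joins the carbon with the phenyl group to the carbon with the thiophene ring, and C5-C2 joins the two carbons that bear hydrogen.

Which bonds does the triazine ring lose? Two bonds break, C8-N4 and N1-C5, and these are the two bonds that tie N1 and N4 to the ring carbons. N4-N1 rises to the triple bond of `N#N`. C6-C2, a triple bond in the alkyne, drops to a bond of the new ring.

What is new in the product? The new ring of `c1ccc(-[c:8]2nc[cH:5][cH:2][c:6]2-c2cccs2)cc1` has six members with one nitrogen atom. The phenyl group on C8 and the thiophene ring on C6 now stand on neighbouring ring carbons, and C2 and C5, neighbours too, each bear one hydrogen.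

In this class two molecules meet at the saddle point; level, geometries and harmonic frequencies: B3LYP-D3(BJ)/def2-SVP; ideal gases, 298.15 K, 1 atm each; barriers count from the separated molecules. To reach a free energy of activation the electronic barrier is corrected for zero-point energy, for thermal enthalpy and, through minus the temperature times its change, for entropy. This step's barrier: 13.9 kcal/mol in electronic energy, 28.3 kcal/mol in free energy; the correction is +14.4 kcal/mol. By itself the entropy term is +14.3 kcal/mol: two molecules that moved freely are one unit at the saddle point, and that motion is now vibration. +13.8 kcal/mol is the median correction over 40 of the class's steps, and +12.2 kcal/mol to +14.7 kcal/mol holds four in five of them; the step told here lies inside that range. To estimate a further step of this class, add 13.8 kcal/mol to its electronic barrier and expect to be within 1.6 kcal/mol, as for at least four in five counted steps. Checked on this step itself: 27.7 kcal/mol from the rule, 28.3 kcal/mol from the calculation, a distance of 0.6 kcal/mol, inside the margin. With the geometries unchanged, a better level, ωB97M-V/def2-TZVP, gives this step an electronic barrier of 23.6 kcal/mol.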